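Question: how does `C#CC(O)C(=O)O` break up into `C=C=CO` and `O=C=O`, where on the path does the transition state lie, and how high is the barrier?

At the reactant end of the path every bond stands as drawn in `O=[C:9]([OH:4])[CH:6](O)[C:5]#[CH:1]`. The carbon C6 carries a hydroxyl group, the carboxylic acid group through C9, and the ethynyl group through C5. Within the acid group, C9 is bonded to O4, and O4 holds the hydrogen H4. At the other side of C6, the atom C5 is triply bonded to the terminal carbon C1.

The whole change is `O=[C:9]([OH:4])[CH:6](O)[C:5]#[CH:1]>>O[CH:6]=[C:5]=[CH2:1].O=[C:9]=[O:4]`. Three bonds are made or broken as drawn. C1-H4 forms. O4-H4 breaks. C6-C9 breaks, and this sets carbon dioxide free. Three further bonds adjust. C9-O4 rises to a double bond. C6-C5 rises to a double bond. C5-C1 drops to a double bond, so the allenol fragment ends with two double bonds that share C5. Counted round, the atoms H4, O4, C9, C6, C5 and C1 form a ring of six atoms in the transition state, and each of the six changing bonds is an edge of that ring.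

The structures leave several things open. Does the path run through one stage or through several? Where does the transition state lie? How far have the hydrogen transfer and the carbon-carbon cleavage come there? How high is the barrier?

Two conventions are needed for the walk along the path. For the bonds, by bond order is meant the Wiberg bond order in the IAO basis, by charge the IAO charge. For the energies, what follows is electronic energy at B3LYP-D3(BJ)/def2-SVP in the gas phase wherever nothing else is named, with each barrier counted from the minimum at the reactant end of the path.

As to the course of the path, the path has a single stage. The thing to look at on the way up is where H4 stands between O4 and C1, and how long the link from C6 to the carboxyl carbon is. The calculation gives a point there: 27% into the stretch of the path in which the bonds change, the electronic energy at B3LYP-D3(BJ)/def2-SVP in the gas phase stands at 21.1 kcal/mol above the minimum at the reactant end of the path; C1-H4 is 1.66 Å long (bond order 0.12), O4-H4 is 1.01 Å long (0.69), C6-C9 is 1.75 Å long (0.74).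

Next comes the top of the profile. The calculation finds that the transition state lies at 43% of the stretch of the path in which the bonds change, and judged by how far the bond changes have come, the transition state is central. The calculation also finds that at the transition state, O4-H4 is further along than C6-C9. It locates a midpoint for each of the three bonds: O4-H4 is half changed at 40% of the stretch of the path in which the bonds change, C1-H4 is half changed at 43% of that stretch, and C6-C9 is half changed at 50% of that stretch.

Beyond the top, the same three distances are worth reading again, now with an eye on whether H4 has settled on C1 and how much bonding is left between C6 and C9. On this side the calculation gives a second point: 75% into the stretch of the path in which the bonds change, the electronic energy at B3LYP-D3(BJ)/def2-SVP in the gas phase stands at 13.8 kcal/mol above the minimum at the reactant end of the path; C1-H4 is 1.09 Å long (bond order 0.84), O4-H4 is 1.83 Å long (0.05), C6-C9 is 2.08 Å long (0.21).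

There remains the height of the barrier. The path's own profile gives a 32.1 kcal/mol barrier in electronic energy above the minimum at the reactant end of the path at B3LYP-D3(BJ)/def2-SVP in the gas phase. A single-point energy on the same geometries gives a 38.6 kcal/mol barrier in electronic energy above the minimum at the reactant end of the path at ωB97M-V/def2-TZVP//B3LYP-D3(BJ)/def2-SVP in the gas phase.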